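The bonds to be made and broken can be read off the drawing, `C[C:9]([CH3:8])=[CH:7][C-:5](C)[N+:10]#[C:2]c1cccc(F)c1>>C[C:9](=[CH2:8])/[CH:7]=[C:5](C)\[N:10]=[CH:2]\c1cccc(F)c1`: H8-C8 breaks and H8-C2 forms. One hydrogen passes from C8 to C2.

The step drawn here, read from left to right, is a [1,6] shift of hydrogen from a methyl group, cis to the dipole on the far carbon of the vinyl group, to the nitrile carbon of a C-vinyl nitrile ylide, giving a 2-azatriene.

Which groups sit on the reacting atoms? C8 is a methyl carbon on C9, and C9 carries a second methyl group. C2 is the nitrile carbon; it bears an aryl ring with one fluorine and is bonded to N10, which has the formal positive charge. The formal negative charge stands on C5, which carries a methyl group and is bonded to C7.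

What else has to shift in the drawing? C8-C9 rises to a double bond, C9-C7 drops to a single bond, C7-C5 rises to a double bond and C2-N10 drops from a triple to a double bond. How do these changes stand at the saddle point, and is one bond to hydrogen further along than the other?

Where does the moving hydrogen stand? The optimised saddle point has H8-C2 at 1.43 Å and H8-C8 at 1.30 Å at the transition state, with a single imaginary frequency of 1112i cm-1. The two ends of the path supply the scale, an H8-C8 distance of 1.11 Å at the reactant end of the path and an H8-C2 distance of 1.10 Å at the product end of the path.

How far has each bond come? By bond order is meant the Wiberg bond order in the IAO basis, by charge the IAO charge, at B3LYP-D3(BJ)/def2-SVP. On that measure H8-C8 stands at 43% of its change in bond order at the transition state, and H8-C2 stands at 42% of its change in bond order. H8-C8 and H8-C2 are about equally far along at the transition state.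

And the chain? The transition state has a bond order of 1.23 for C8-C9 at the transition state and a bond order of 1.26 for C7-C5. Next to them stand a bond order of 1.54 for C9-C7 and a bond order of 1.43 for C5-N10.

Does the hydrogen carry charge with it? The calculation places 0.14 e on H8 at the reactant end of the path and 0.13 e on H8 at the transition state.

Where between reactant and product does the saddle point lie? The saddle point is central, and along the path the bonds change in one stage.

How high is the climb to it? Unless the sentence names something else, read every energy as free energy (low modes after Grimme, 1 M) at ωB97M-V/def2-TZVP on geometries from B3LYP-D3(BJ)/def2-SVP in the gas phase and every barrier as measured from the reactant at its lowest located minimum. This step comes out with a barrier of 13.0 kcal/mol above the reactant at its lowest located minimum, in free energy (low modes after Grimme, 1 M) at ωB97M-V/def2-TZVP//B3LYP-D3(BJ)/def2-SVP in the gas phase.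

And where does the step end? The path closes with a -24.5 kcal/mol reaction energy between the reactant and the product, each at its lowest located minimum, in free energy (low modes after Grimme, 1 M) at ωB97M-V/def2-TZVP//B3LYP-D3(BJ)/def2-SVP in the gas phase.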